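Take the step as drawn, and look at what sits on the reacting atoms: `[N-:3]=[N+:1]=[O:7].CC(=O)O[CH:8]=[C:6](C)C>>CC(=O)O[C@@H:8]1[N:3]=[N:1][O:7][C:6]1(C)C`. As drawn, from left to right, this step is a 1,3-dipolar cycloaddition of nitrous oxide to an alkene.

What does the alkene carry? You find one hydrogen and an acetoxy group on C8, the group attached through its single-bonded ester oxygen, and two methyl groups on C6, which bears no hydrogen. And the other molecule? Nitrous oxide is a chain of three atoms, N3, N1 and O7, with N1 in the middle, a formal positive charge on N1 and a formal negative charge on N3.

What stands on the right? You have one molecule, with a ring of five atoms: C8, N3, N1, O7 and C6, in that order, with a double bond between the two nitrogens and no formal charges. C8 is drawn there with a defined configuration.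

Which bonds are new? O7-C6 forms, joining the oxygen end of the chain to the carbon with the two methyl groups. N3-C8 forms, joining the nitrogen end to the carbon with the acetoxy group. And what is gone? No atoms part company, but one bond of each of two double bonds is lost: C6-C8 drops to a single bond, and O7-N1 drops to a single bond.

The comparison is of electronic energies in the gas phase; both levels are run on one set of geometries, from B3LYP-D3(BJ)/def2-SVP; by reaction energy is meant the difference between the separate, relaxed molecules of the two sides. This step's reaction energy reads -11.2 kcal/mol at M06-2X/def2-TZVP and -14.2 kcal/mol at ωB97M-V/def2-TZVP: the reaction energy shifts by -3.0 kcal/mol. For this class (152 counted steps), the median shift is -2.5 kcal/mol and eight of ten fall between -3.0 kcal/mol and -1.8 kcal/mol; this step, one of those counted, lies at the lower end of that span. For a further step in this class, take 2.5 kcal/mol off the value at M06-2X/def2-TZVP, and the result estimates its reaction energy at ωB97M-V/def2-TZVP, with a margin of 0.7 kcal/mol, that span's farthest reach from its median; that margin is on the change of level alone. Worked on this step, -11.2 kcal/mol less 2.5 kcal/mol makes -13.7 kcal/mol, against -14.2 kcal/mol at ωB97M-V/def2-TZVP; the difference, 0.5 kcal/mol, is inside the margin.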